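The 3-furyl member runs as `C[C:7](=[O:6])[N:2](C)[Si:1](C)(C)c1ccoc1>>C/[C:7]([O:6][Si:1](C)(C)c1ccoc1)=[N:2]\C`, and the difluoromethyl member runs as `C[C:7](=[O:6])[N:2](C)[Si:1](C)(C)C(F)F>>C/[C:7]([O:6][Si:1](C)(C)C(F)F)=[N:2]\C`. As drawn, from left to right, either reaction is a 1,3-shift of a silyl group from nitrogen to oxygen.

The single change between the two structures is the group on Si1: a 3-furyl ring in the 3-furyl member and a difluoromethyl group in the difluoromethyl member. The 3-furyl ring is a five-membered ring of four carbons and one oxygen, bonded to Si1 through a ring carbon that has no bond to the ring oxygen. The difluoromethyl group is one carbon bearing two fluorines and one hydrogen, bonded to Si1 through that carbon. Everything else is common to both reactants. Each is an acetamide: C7 bears a methyl group, a double bond to O6 and a single bond to N2, and N2 carries a methyl group besides Si1. Si1 also holds two methyl groups. In both reactions the Si1-O6 bond forms and the Si1-N2 bond breaks; N2-C7 rises to a double bond, and C7-O6 drops to a single bond. The changed group therefore sits directly on a reacting atom, Si1, which loses one bond and gains another. Each product is an imidate: the silyl group stands on O6, and C7 bears its methyl group, O6 and a double bond to N2, which keeps its methyl group.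

For either member a barrier is the height above the reactant at its lowest located minimum; electronic energy and the gas phase apply to every barrier here; the geometries come from B3LYP-D3(BJ)/def2-SVP for both levels; gaps of 1.0 kcal/mol or less are left uncalled. The 3-furyl member's barrier stands at 17.7 kcal/mol and the difluoromethyl member's at 12.9 kcal/mol at B3LYP/def2-SVP; the gap is 4.8 kcal/mol, and the lower barrier is the difluoromethyl member's. For the 3-furyl member the barrier at B3LYP-D3(BJ)/def2-SVP is 18.3 kcal/mol, for the difluoromethyl member it is 13.9 kcal/mol: the difluoromethyl member has the lower barrier, by 4.4 kcal/mol. Between B3LYP/def2-SVP and B3LYP-D3(BJ)/def2-SVP the two barriers move by +0.6 kcal/mol (the 3-furyl member) and +1.0 kcal/mol (the difluoromethyl member): the gap (the difluoromethyl member's barrier less the 3-furyl member's) goes from -4.8 kcal/mol to -4.4 kcal/mol and so moves by 0.4 kcal/mol. Taking the counted pairs of the class together, 244 pairs of 171 reactions, by size, the median move is 1.0 kcal/mol for a barrier and 0.2 kcal/mol for a gap, and eight gaps of ten move by 0.5 kcal/mol or less; of the 166 pairs whose gap is called at B3LYP/def2-SVP, the order at B3LYP-D3(BJ)/def2-SVP is the same in 157, the reverse in none and too close to call in 9; the count takes in this pair too. For a further pair of this class, take the gap at B3LYP/def2-SVP as the estimate of the gap at B3LYP-D3(BJ)/def2-SVP, usually to within 0.5 kcal/mol; a barrier by itself moves by 1.0 kcal/mol in the median, at least twice as far as a gap (0.2 kcal/mol); the 0.5 kcal/mol comes from the spread of the gaps' moves and says nothing of the error of either level. With 0.4 kcal/mol, the move of this pair's gap lies within the allowance of 0.5 kcal/mol; the order of the two holds, with the difluoromethyl member the lower at B3LYP/def2-SVP as at B3LYP-D3(BJ)/def2-SVP.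

How often such an estimate holds was counted on some computed cases of the class; for further cases it may hold less often.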